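Which bonds have to be made and broken in `C=C[C:4]([CH:8]=[CH2:2])=[O:3].C[C:1]1=[CH:5]C1>>C=C[C:4]1=[CH:8][CH2:2][C@H:5]2C[C@@:1]2(C)[O:3]1`, and how high is the barrier of this step?

Two bonds have to be made, C2-C5 and O3-C1, and the remaining changes are changes of bond order. The step drawn here, read from left to right, is a hetero-Diels-Alder reaction of a heterodiene with an alkene.

One molecule, `C=C[C:4]([CH:8]=[CH2:2])=[O:3]`, is a ketone: its carbonyl carbon C4 bears the oxygen O3 and two vinyl groups. Only one of these vinyl groups reacts, the one made of C8 and its methylene end C2. The heterodiene is the chain O3, C4, C8, C2, with C4-O3 and C2-C8 drawn double and C8-C4 drawn single.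

The alkene, `C[C:1]1=[CH:5]C1`, is methylcyclopropene, a ring of three carbons whose double bond is C5-C1. C1 bears the methyl group, C5 bears one hydrogen, and the third ring atom is a methylene carbon joined to both.

C2, one end of the heterodiene, meets C5, and C2-C5 forms. O3, the opposite end, meets C1, and O3-C1 forms. C2-C8 drops to a single bond, C4-O3 drops to a single bond, C5-C1 drops to a single bond, and C8-C4 rises to a double bond. The transition state is endo, and at the saddle point the reacting atoms form a ring of six atoms.

The product, `C=C[C:4]1=[CH:8][CH2:2][C@H:5]2C[C@@:1]2(C)[O:3]1`, holds a new six-membered ring of O3, C4, C8, C2, C5 and C1, fused to the three-membered ring along C5-C1. C1 now bears O3 and the methyl group, C5 bears C2 and one hydrogen, and C4 keeps the unreacted vinyl group.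

The geometries come from B3LYP-D3(BJ)/def2-SVP; the barriers, electronic energies in the gas phase, count from the separated molecules. The barrier of this step: 11.5 kcal/mol at B3LYP/def2-SVP; 3.4 kcal/mol at B3LYP-D3(BJ)/def2-SVP; the move, -8.1 kcal/mol. The 153 steps of its class computed alike show -7.4 kcal/mol in the median for that change, eight of ten between -8.5 kcal/mol and -6.5 kcal/mol: this step lies inside that span. A next step of this class computed alike: its barrier at B3LYP/def2-SVP plus the class's median, give or take 1.1 kcal/mol, is what to expect at B3LYP-D3(BJ)/def2-SVP: it held in eight of ten or more of these steps. Held against this step: the sum, 4.1 kcal/mol, lies 0.7 kcal/mol from the barrier at B3LYP-D3(BJ)/def2-SVP, 3.4 kcal/mol: inside the allowance.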